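`C[C:2](=[CH2:9])[CH-:1][N+:5]#[C:7]C(F)(F)F>>C[C:2]1=[CH:1][N:5]=[C:7](C(F)(F)F)[CH2:9]1`

`COC(=O)c1ccc([C:7]#[N+:5][CH-:1][C:2](C)=[CH2:9])cc1>>COC(=O)c1ccc([C:7]2=[N:5][CH:1]=[C:2](C)[CH2:9]2)cc1`

As drawn, from left to right, either reaction is a 1,5-electrocyclisation of a C-vinyl nitrile ylide.

In the trifluoromethyl member and the 4-(methoxycarbonyl)phenyl member alike, the reactant holds an open chain of five atoms: C9, C2, C1, N5 and C7. C9 is a methylene end, doubly bonded to C2. C2 carries a methyl group and is singly bonded to C1. C1 bears one hydrogen and the formal negative charge. N5 bears the formal positive charge and is triply bonded to C7. The two ends of the chain, C9 and C7, are the atoms that meet: C7-C9 forms as the new bond, and no bond breaks as drawn. In the same step, C1-C2 rises to a double bond and C2-C9 drops to a single bond. The link between N5 and C7 is drawn triple in the reactants and double in the products.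

The one group that differs stands on C7, an atom that gains a bond. The trifluoromethyl member has a trifluoromethyl group there, attached through its carbon. The 4-(methoxycarbonyl)phenyl member has a benzene ring there, with the methoxycarbonyl group on the ring carbon opposite the attachment to C7. Each product is a five-membered ring of C7, C9, C2, C1 and N5, with C9 as its methylene carbon between C7 and C2.

All barriers here are electronic energies from one level, B3LYP-D3(BJ)/def2-SVP; the zero of both barriers is the reactant at its lowest located minimum; the geometries come from the gas phase for both media; gaps of 1.0 kcal/mol or less are left uncalled.

For the trifluoromethyl member the barrier in the gas phase is 15.0 kcal/mol, for the 4-(methoxycarbonyl)phenyl member it is 12.6 kcal/mol; the gap is 2.4 kcal/mol, and the lower barrier is the 4-(methoxycarbonyl)phenyl member's.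

The trifluoromethyl member comes to a barrier of 15.1 kcal/mol in a conductor-like polarizable continuum model of toluene, the 4-(methoxycarbonyl)phenyl member to one of 12.7 kcal/mol: the two lie 2.4 kcal/mol apart, and the 4-(methoxycarbonyl)phenyl member has the lower barrier.

The change from the gas phase to the conductor-like model of toluene moves the trifluoromethyl member's barrier by +0.1 kcal/mol and the 4-(methoxycarbonyl)phenyl member's by +0.1 kcal/mol: taken as the 4-(methoxycarbonyl)phenyl member's barrier less the trifluoromethyl member's, the gap is -2.4 kcal/mol before the change and after, the same to the tenth.

Taking the counted pairs of the class together, 117 pairs of 104 reactions, barriers move by 0.2 kcal/mol in the median, gaps by 0.1 kcal/mol, each taken without its sign; in eight of ten pairs the gap moves by 0.3 kcal/mol at most; where the gap is called in the gas phase, in 58 pairs, the order holds in the conductor-like model of toluene in 54, turns in none and is too close to call in 4; this pair is among those counted.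

If a further pair of this class is in question, the gap in the gas phase stands for the gap in the conductor-like model of toluene, give or take 0.3 kcal/mol in eight cases of ten; a single barrier is another matter: its median move, 0.2 kcal/mol, is at least twice the gap's, 0.1 kcal/mol; none of these numbers says how accurate the continuum model is.

The gap of this pair moves by 0.0 kcal/mol, which lies within the 0.3 kcal/mol that covers eight cases of ten; the 4-(methoxycarbonyl)phenyl member has the lower barrier in the gas phase and in the conductor-like model of toluene alike: the order holds.

How often such an estimate holds was counted on some computed cases of the class; for further cases it may hold less often.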